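`O=C1CC[N+:5](=[CH2:9])[N-:1]1.C1CC1[CH:6]=[CH2:3]>>O=C1CC[N:5]2[CH2:9][CH2:3][C@H:6](C3CC3)[N:1]12`

`O=C1CC[N+:5](=[CH2:9])[N-:1]1.C=CC[CH:6]=[CH2:3]>>C=CC[C@@H:6]1[N:1]2C(=O)CC[N:5]2[CH2:9][CH2:3]1`

The two reactions drawn here belong to one class: read from left to right, each is a 1,3-dipolar cycloaddition of an azomethine imine to an alkene.

The single change between the two drawings lies on C6 of the alkene, an atom that gains a bond: the cyclopropyl member carries a cyclopropyl group there, joined through one ring carbon, and the allyl member carries an allyl group, joined through its methylene carbon. The azomethine imine is the same molecule in both. It is a five-membered ring made up of two adjacent nitrogens, two methylene carbons and a carbonyl carbon. N1 bears the formal negative charge and is bonded to the carbonyl carbon, while N5 bears the formal positive charge and is double-bonded to the exocyclic methylene carbon C9. In each reacting alkene, C3 is the methylene end and C6 bears the group. In both members, C9-C3 and N1-C6 form. C9-N5 drops to a single bond, and C3-C6 drops to a single bond; none of the bonds is drawn as breaking. Each product is a bicycle of two five-membered rings that share the nitrogen-nitrogen bond, and the carbonyl group stays in place. The product of the cyclopropyl member keeps its three-membered ring, and that of the allyl member keeps the terminal double bond of the allyl group.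

Both kinds of energy are computed on one set of geometries, optimised at B3LYP-D3(BJ)/def2-SVP, with the harmonic frequencies from there; gaps of 1.0 kcal/mol or less are left uncalled; for either member a barrier is the height above the separated molecules; the level B3LYP-D3(BJ)/def2-SVP and the gas phase apply to every barrier here; the free energies are for 298.15 K, each molecule taken as an ideal gas at 1 atm; two freely moving molecules have become one body at the saddle point, which trades translation and rotation for vibration, and the free energy counts this trade where the electronic energy does not. Each member's transition state is the endo one; the exo paths are not compared here.

In electronic energy the calculation gives 2.1 kcal/mol for the cyclopropyl member and 4.1 kcal/mol for the allyl member: the cyclopropyl member has the lower barrier, by 2.0 kcal/mol.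

For the cyclopropyl member the barrier in free energy is 17.8 kcal/mol, for the allyl member it is 19.1 kcal/mol, a gap of 1.3 kcal/mol with the cyclopropyl member as the lower.

From electronic energy to free energy the cyclopropyl member's barrier moves by +15.7 kcal/mol and the allyl member's by +15.0 kcal/mol; with its sign, as the allyl member's barrier less the cyclopropyl member's, the gap reads +2.0 kcal/mol and then +1.3 kcal/mol: a move of 0.7 kcal/mol.

With 66 pairs of 96 reactions of this class counted, by size, the median move is 15.1 kcal/mol for a barrier and 0.5 kcal/mol for a gap, and eight gaps of ten move by 1.0 kcal/mol or less; counted over the 42 pairs whose gap is called in electronic energy: the same order in free energy in 38, the other order in none, too close to call in 4; the count takes in this pair too.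

If a further pair of this class is in question, the gap in electronic energy carries over to free energy as it is, within 1.0 kcal/mol in eight cases of ten; the barriers themselves move at least twice as far: 15.1 kcal/mol in the median against 0.5 kcal/mol; none of these numbers says how accurate the harmonic treatment is.

With 0.7 kcal/mol, the move of this pair's gap lies within the allowance of 1.0 kcal/mol; the cyclopropyl member has the lower barrier in electronic energy and in free energy alike: the order holds.

How often such an estimate holds was counted on some computed cases of the class; for further cases it may hold less often.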